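Which bonds have to be made and which broken to get from the left side to the right side of `C[Si](C)(C)[N:9]=[N+:7]=[N-:8].Br[C:3]#[CH:5]>>C[Si](C)(C)[n:9]1[n:7][n:8][cH:5][c:3]1Br`?

Two bonds have to be made, N9-C3 and N8-C5, and both are new on the product side. As drawn, from left to right, this step is a 1,3-dipolar cycloaddition of an azide to an alkyne. On the left stands trimethylsilyl azide, with a chain of three nitrogens, N9, N7 and N8. N9 carries the silicon of the trimethylsilyl group, N7 carries the formal positive charge, and N8, at the end of the chain, carries the formal negative charge. Its partner is bromoacetylene, whose two carbons, C3 and C5, share a triple bond; C3 bears the bromine and C5 the hydrogen. On the right stands one molecule, a triazole: N9-C3 and N8-C5 close a ring of five atoms, N9, N7, N8, C5 and C3. The bromine and the trimethylsilyl group stand on neighbouring ring atoms, C3 and N9, and the hydrogen stands on C5. No bond is broken outright: N9-N7 drops to a single bond, and the triple bond between C3 and C5 is gone. The product is drawn with no formal charges.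

Electronic energies in the gas phase are used throughout; each reaction energy is taken between the separate, relaxed molecules of the two sides; both levels are run on one set of geometries, from B3LYP-D3(BJ)/def2-SVP. The reaction energy of this step is -63.2 kcal/mol at B3LYP/def2-SVP, -71.0 kcal/mol at B3LYP-D3(BJ)/def2-SVP: the reaction energy shifts by -7.8 kcal/mol. Over 427 counted steps of this class, the same change of level shifts the reaction energy by -6.7 kcal/mol in the median, by -8.2 kcal/mol to -5.3 kcal/mol in eight of ten; this step, one of those counted, lies inside that span. As to a further step of the class, take 6.7 kcal/mol off the value at B3LYP/def2-SVP, and the result estimates that step's reaction energy at B3LYP-D3(BJ)/def2-SVP, give or take 1.5 kcal/mol, as far as that span reaches from the median; it is the shift's spread that the margin measures: how near either level comes to the true value is another matter. This step by the rule: -63.2 kcal/mol less 6.7 kcal/mol comes to -69.9 kcal/mol; the value computed at B3LYP-D3(BJ)/def2-SVP is -71.0 kcal/mol, a gap of 1.1 kcal/mol, inside the margin.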